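The forecaster thought of a double hydrogen transfer between two neutral molecules through a ring of six atoms. The forecaster reasoned that the carbon-to-carbon transfer would be the costly part, and that the nitrogen-to-nitrogen transfer would be the comparatively easy, proton-like one. The forecaster argued that saturating the ring carbon of the three-membered ring should help the product side and should pull the barrier down somewhat. The forecaster held that the other partner would give up conjugation when its two hydrogens are gone, and that this should push the barrier up again. From that balance it guessed its barrier. For the geometry the forecaster expected the new bond at carbon to be still long, and it expected the new bond at nitrogen to be closer to its final length. For the position of the transition state between the two sides, the forecaster judged that it would be central.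

Now the structures themselves. The whole step is `[H]/[N:2]=[C:6]1\ON1C.[H]/N=[CH:9]\[NH2:7]>>CN1O[CH:6]1[NH2:2].N=[C:9]=[NH:7]`. One reactant is `[H]/[N:2]=[C:6]1\ON1C`, a three-membered ring of carbon, oxygen and nitrogen that carries an exocyclic imine, C6 double-bonded to N2, and a methyl group on the ring nitrogen. The other reactant is `[H]/N=[CH:9]\[NH2:7]`, where C9 holds H9 and the amino nitrogen N7 holds H7. Set beside the products, C9-H9 breaks and C6-H9 forms, while N7-H7 breaks and N2-H7 forms. C6-N2 drops to a single bond and N7-C9 rises to a double bond. The products are `CN1O[CH:6]1[NH2:2]` and `N=[C:9]=[NH:7]`. The six reacting atoms, C6, N2, H7, N7, C9 and H9, make up the ring at the saddle point.

The saddle point of the calculation shows C6-H9 at 1.49 Å and N2-H7 at 1.10 Å and C9-H9 at 1.25 Å and N7-H7 at 1.58 Å at the transition state. A word on the bookkeeping for what comes next: charges are IAO charges and bond orders are Wiberg bond orders in the IAO basis, at B3LYP-D3(BJ)/def2-SVP on the data set's geometries. For the hydrogen between the two carbons, C9-H9 has made 37% of its change in bond order at the transition state, and C6-H9 has made 35% of its change in bond order. For the hydrogen between the two nitrogens, N7-H7 has made 74% of its change in bond order, and N2-H7 has made 72% of its change in bond order. Comparing the two new bonds, at the transition state, C6-H9 is less advanced than N2-H7. Over the whole set, the four forming and breaking bonds have made 55% of their change in bond order on average at the transition state. The two skeleton bonds are caught in between their drawn orders: the calculation gives a C6-N2 bond order of 1.33 and an N7-C9 bond order of 1.53. The hydrogens differ in charge as well, and the calculation gives H9 with a charge of 0.06 e and H7 with a charge of 0.27 e.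

That leaves the question of how high the saddle point stands. A convention for the energies: unless something else is named, an energy here is an electronic energy at B3LYP-D3/TZVP in the gas phase, and a barrier is counted from the separate reactants, each as the data set optimised it on its own. The energies are the RGD1 data set's own, at B3LYP-D3/TZVP; the set assigned the saddle point to this reaction with a trained classifier and reports no path followed from it at a DFT level; bond orders and charges are ours, at B3LYP-D3(BJ)/def2-SVP on the data set's geometries. The calculation gives a barrier of 47.4 kcal/mol in electronic energy at B3LYP-D3/TZVP in the gas phase (above the separate reactants, each as the data set optimised it on its own). For the balance between the two sides it gives a reaction energy of -5.2 kcal/mol in electronic energy at B3LYP-D3/TZVP in the gas phase (between the molecules of the two sides, each as the data set optimised it on its own). For the way back it gives a reverse barrier of 52.6 kcal/mol in electronic energy at B3LYP-D3/TZVP in the gas phase (above the separate products, each as the data set optimised it on its own).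

Now the guesses, one at a time. On the height: the blind forecast of 34.0 kcal/mol for the barrier in electronic energy at B3LYP-D3/TZVP in the gas phase (above the separate reactants, each as the data set optimised it on its own) came out 13.4 kcal/mol too low. On the new bond at carbon: the blind forecast of 1.42 Å for C6-H9 at the transition state came out 0.07 Å too short, which counts as a hit. On the new bond at nitrogen: the forecast of 1.30 Å for N2-H7 came out 0.20 Å too long. On where the saddle point stands between the two sides: the blind forecast that the transition state would be central holds: this is a central transition state.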